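What actually sits on the reacting atoms? In `N#C[C:7]#[CH:5]` C7 carries the cyano group and is joined by a triple bond to C5, which carries a single hydrogen. In `C[BH:6]C` the boron B6 carries two methyl groups and the hydrogen H6. The step as drawn is `N#C[C:7]#[CH:5].C[BH:6]C>>C[B:6](C)[C:7](C#N)=[CH2:5]`. As drawn, from left to right, this step is a hydroboration of an alkyne by a free monomeric borane, boron and hydrogen adding to one side over four centres. Check the drawing before believing anything about it: B6 ends up on C7, next to the cyano group, and H6 ends up on C5, which then carries two hydrogens. Two bonds form, C7-B6 and C5-H6, and one breaks, B6-H6.

What should one expect from these structures alone? The forecaster reasoned that the vacant orbital on boron would make this borane a strong Lewis acid, and that this should lower the barrier. The forecaster expected a single concerted stage. It reasoned that a strongly exothermic step to a very stable product should have an early transition state. The forecaster expected B6-H6 to change before C5-H6.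

Claims like these need numbers, and numbers need terms. Energies are given in electronic energy at B3LYP-D3(BJ)/def2-SVP in the gas phase, unless something else is named, and a barrier is counted from the complex of the two partners. Bond orders are Wiberg bond orders in the IAO basis.

At a point on the climb, how far is B6 from C7, and how much of B6-H6 remains? 25% into the stretch of the path in which the bonds change, the electronic energy at B3LYP-D3(BJ)/def2-SVP in the gas phase stands at 8.1 kcal/mol above the complex of the two partners; C7-B6 is 2.08 Å long (bond order 0.29), C5-H6 is 2.02 Å long (0.06), B6-H6 is 1.23 Å long (0.84). Where along this stretch does the transition state lie? The transition state lies at 34% of the stretch of the path in which the bonds change. The blind forecast that the transition state would be early holds: the three forming and breaking bonds have made 24% of their change in bond order at the transition state, on average: by that measure (under 40% early, over 60% late) it is early; where it lies on the way, in per cent of the stretch, is another measure. And how high is it? The calculation gives a 9.3 kcal/mol barrier in electronic energy above the complex of the two partners at ωB97M-V/def2-TZVP//B3LYP-D3(BJ)/def2-SVP in the gas phase. Beside it stands an 8.9 kcal/mol barrier in electronic energy above the complex of the two partners at B3LYP-D3(BJ)/def2-SVP in the gas phase. The blind forecast of 9.0 kcal/mol for the barrier in electronic energy above the complex of the two partners at B3LYP-D3(BJ)/def2-SVP in the gas phase lies 0.1 kcal/mol over the calculated value and counts as a hit.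

Do C7-B6, C5-H6 and B6-H6 change together, or one after the other? C7-B6 reaches half of its change at 43% of the stretch of the path in which the bonds change, C5-H6 reaches half of its change at 55% of that stretch, and B6-H6 reaches half of its change at 51% of that stretch. And at the transition state, which of the two forming bonds stands further on? At the transition state, C7-B6 is further along than C5-H6. On the sequence of the hydrogen's two bonds, the blind forecast that B6-H6 would change before C5-H6 along the path stays open: the calculation does not settle it. How many stages does the path need? The forecast that the path would run in one stage holds: the path runs in one stage.

What is left of B6-H6 further down the path? 73% into the stretch of the path in which the bonds change, the electronic energy at B3LYP-D3(BJ)/def2-SVP in the gas phase stands at 15.9 kcal/mol below the complex of the two partners; C7-B6 is 1.59 Å long (bond order 0.81), C5-H6 is 1.14 Å long (0.79), B6-H6 is 1.70 Å long (0.14). At 73% of that stretch the path is not yet at its end: the energy there lies 37.5 kcal/mol above the minimum at the product end of the path. The whole step comes to a reaction energy of -53.4 kcal/mol in electronic energy between the minima at the two ends of the path at B3LYP-D3(BJ)/def2-SVP in the gas phase.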